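Two bonds have to be made in `c1csc([C:9]#[N+:7][O-:4])c1.COC[C:1]#[C:2]C>>COC[c:1]1[c:9](-c2cccs2)[n:7][o:4][c:2]1C`: C9-C1 and O4-C2. C9 is the carbon that bears the thiophene ring, and O4 is the oxygen on N7. C1 carries the methoxymethyl group and C2 the methyl group. C9 is joined to N7 and N7 to O4, and C1 is joined to C2, so the two new bonds close a five-membered ring in the product. As drawn, from left to right, this step is a 1,3-dipolar cycloaddition of a nitrile oxide to an alkyne.

What has to be known before any barrier can be read? First, the level at which the structures were found. The saddle point and the minima on both sides were optimised at B3LYP-D3(BJ)/def2-SVP, and every other level here is a single point on those structures. Two questions remain open. How high is the barrier on these structures? And how far does that number depend on the level one asks?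

Unless the sentence names something else, read every energy as electronic energy at B3LYP-D3(BJ)/def2-SVP in the gas phase and every barrier as measured from the separated molecules. The geometry's own level gives a barrier of 9.9 kcal/mol above the separated molecules, in electronic energy at B3LYP-D3(BJ)/def2-SVP in the gas phase. A sceptic asks for a second opinion on the same saddle point, and a single point brings a barrier of 10.4 kcal/mol above the separated molecules, in electronic energy at PBE0-D3(BJ)/def2-SVP//B3LYP-D3(BJ)/def2-SVP in the gas phase. The next single point returns a barrier of 13.9 kcal/mol above the separated molecules, in electronic energy at ωB97X-D/def2-SVP//B3LYP-D3(BJ)/def2-SVP in the gas phase. A further one shows a barrier of 14.6 kcal/mol above the separated molecules, in electronic energy at ωB97X-D/6-311+G(d,p)//B3LYP-D3(BJ)/def2-SVP in the gas phase. The last single point yields a barrier of 15.1 kcal/mol above the separated molecules, in electronic energy at M06-2X/6-311+G(d,p)//B3LYP-D3(BJ)/def2-SVP in the gas phase.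

What does each level say of the two ends of the step? The geometry's own level has a reaction energy that comes to -83.0 kcal/mol between the separate, relaxed molecules of the two sides, in electronic energy at B3LYP-D3(BJ)/def2-SVP in the gas phase. The second level in the series brings a reaction energy that comes to -90.5 kcal/mol between the separate, relaxed molecules of the two sides, in electronic energy at PBE0-D3(BJ)/def2-SVP//B3LYP-D3(BJ)/def2-SVP in the gas phase. The third returns a reaction energy that comes to -89.8 kcal/mol between the separate, relaxed molecules of the two sides, in electronic energy at ωB97X-D/def2-SVP//B3LYP-D3(BJ)/def2-SVP in the gas phase. The fourth shows a reaction energy that comes to -84.6 kcal/mol between the separate, relaxed molecules of the two sides, in electronic energy at ωB97X-D/6-311+G(d,p)//B3LYP-D3(BJ)/def2-SVP in the gas phase. The fifth yields a reaction energy that comes to -83.6 kcal/mol between the separate, relaxed molecules of the two sides, in electronic energy at M06-2X/6-311+G(d,p)//B3LYP-D3(BJ)/def2-SVP in the gas phase.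

That leaves the second question, how far each barrier stands from the geometry's own value, taken in the same order. To begin with, in electronic energy in the gas phase, the change from B3LYP-D3(BJ)/def2-SVP to PBE0-D3(BJ)/def2-SVP//B3LYP-D3(BJ)/def2-SVP moves the barrier, counted from the separated molecules, by 0.5 kcal/mol: the two values count as about the same. Next, in electronic energy in the gas phase, the change from B3LYP-D3(BJ)/def2-SVP to ωB97X-D/def2-SVP//B3LYP-D3(BJ)/def2-SVP raises the barrier, counted from the separated molecules, by 4.0 kcal/mol. Then, in electronic energy in the gas phase, the change from B3LYP-D3(BJ)/def2-SVP to ωB97X-D/6-311+G(d,p)//B3LYP-D3(BJ)/def2-SVP raises the barrier, counted from the separated molecules, by 4.7 kcal/mol. Finally, in electronic energy in the gas phase, the change from B3LYP-D3(BJ)/def2-SVP to M06-2X/6-311+G(d,p)//B3LYP-D3(BJ)/def2-SVP raises the barrier, counted from the separated molecules, by 5.2 kcal/mol.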